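`O=[C:4]1[C@@H:2]2[C@H](F)C[C@@H:1]([CH:8]=[CH:6]2)[O:7]1`

Notes on this one, starting from the drawing. C4 is the carbonyl carbon of a lactone bridge, joined to C2 on one side and to O7 on the other, and O7 runs on to C1. C2 has a fluorine-bearing carbon next to it and C1 has a methylene carbon next to it; those two neighbours are bonded to each other. The double bond between C6 and C8 links C2 to C1 by the other route, with C6 on C2 and C8 on C1. These carbons make up a six-membered ring.

The reaction as drawn: `O=[C:4]1[C@@H:2]2[C@H](F)C[C@@H:1]([CH:8]=[CH:6]2)[O:7]1>>O=[C:4]=[O:7].F[C@@H]1C[CH:1]=[CH:8][CH:6]=[CH:2]1`.

As drawn, from left to right, this step is a retro-Diels-Alder loss of carbon dioxide from the bicyclic adduct of a 2-pyrone and an alkene.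

Two bonds break, C2-C4 and C1-O7. O7-C4 rises to a double bond, C2-C6 and C8-C1 rise to double bonds, and C6-C8 drops to a single bond.

From the structures the forecaster reasoned that both bonds would go in a single pericyclic event. It expected one saddle and no intermediate. The forecaster thought C1-O7 would be weaker and more polar than C2-C4. It expected C1-O7 to lengthen ahead of C2-C4, with negative character resting on oxygen and C1 gaining allylic character. C2-C4 should stay largely intact at the transition state and should break later. The forecaster judged the transition state central because the ring should already have flattened considerably. The forecaster guessed a barrier height from other lactone decarboxylations.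

Now the path. Unless something else is named, an energy here is an electronic energy at B3LYP-D3(BJ)/def2-SVP in the gas phase and a barrier is counted from the minimum at the reactant end of the path. Also, by bond order is meant the Wiberg bond order in the IAO basis, by charge the IAO charge.

Look at C2-C4 and C1-O7: once 25% of the stretch of the path in which the bonds change lies behind, the electronic energy at B3LYP-D3(BJ)/def2-SVP in the gas phase has come to 22.6 kcal/mol above the minimum at the reactant end of the path; C2-C4 measures 1.59 Å (bond order 0.84), C1-O7 measures 1.90 Å (0.63).

Where does the transition state lie? The transition state lies at 50% of the stretch of the path in which the bonds change.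

The calculation gives a barrier that comes to 38.6 kcal/mol above the minimum at the reactant end of the path, in electronic energy at ωB97M-V/def2-TZVP//B3LYP-D3(BJ)/def2-SVP in the gas phase. The step's own profile has a barrier that comes to 31.6 kcal/mol above the minimum at the reactant end of the path, in electronic energy at B3LYP-D3(BJ)/def2-SVP in the gas phase. The blind forecast of 30.0 kcal/mol for the barrier in electronic energy above the minimum at the reactant end of the path at B3LYP-D3(BJ)/def2-SVP in the gas phase was 1.6 kcal/mol too low, which counts as a hit.

And how far have the two breaking bonds come at that point? The blind forecast that the transition state would be central holds: at the transition state the two breaking bonds stand, on average, at 53% of their change in bond order; under 40% counts as early and over 60% as late, so it is central; the per cent of the stretch measures something else, the place on the way.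

Do C1-O7 and C2-C4 change together or one after the other? The blind forecast that C1-O7 would change before C2-C4 along the path holds: along the path C1-O7 changes before C2-C4. C1-O7 reaches half of its change at 39% of the stretch of the path in which the bonds change, and C2-C4 reaches half of its change at 57% of that stretch.

For the profile as a whole: the blind forecast that the path would run in one stage holds: the path runs in one stage.

Look again at C2-C4 and C1-O7: once 76% of the stretch of the path in which the bonds change lies behind, the electronic energy at B3LYP-D3(BJ)/def2-SVP in the gas phase has come to 22.2 kcal/mol above the minimum at the reactant end of the path; C2-C4 measures 2.11 Å (bond order 0.23), C1-O7 measures 2.33 Å (0.07).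

The path goes on beyond the point at 76% of that stretch: the energy there is still 33.2 kcal/mol above the minimum at the product end of the path. The drawn step carries a reaction energy of -11.0 kcal/mol between the minima at the two ends of the path, in electronic energy at B3LYP-D3(BJ)/def2-SVP in the gas phase.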